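`FC(F)(F)[C:4]#[N+:9][S-:3].c1coc([C:2]#[N:6])n1>>FC(F)(F)[c:4]1[n:9][s:3][c:2](-c2ncco2)[n:6]1`

`[CH:4]#[N+:9][S-:3].c1coc([C:2]#[N:6])n1>>c1coc(-[c:2]2[s:3][n:9][cH:4][n:6]2)n1`

The two reactions shown share their class: either one, taken from left to right as drawn, is a 1,3-dipolar cycloaddition of a nitrile sulfide to a cyano group.

Same in both the trifluoromethyl member and the hydrogen member: the cyano partner, an oxazole ring with its cyano group on the ring carbon between oxygen and nitrogen. C2 is the cyano carbon and N6 the cyano nitrogen. The other left-hand molecule is the nitrile sulfide, a chain S3, N9, C4, drawn with a negative sulfur, a positive nitrogen and a triple bond between N9 and C4. On the right-hand side, each member has one molecule. It holds a new five-membered ring of two carbons, two nitrogens and one sulfur, with the oxazole ring attached as a substituent. By labels, the new ring reads C4, N9, S3, C2, N6. Two bonds are new on the right: C4-N6 forms and S3-C2 forms. Nothing breaks outright. C4-N9 and N6-C2, triple on the left, are ring bonds on the right, and the formal charges on S3 and N9 are gone. The one change between the members is the group on C4: a trifluoromethyl group in the trifluoromethyl member, a hydrogen in the hydrogen member. That group sits directly on C4, an atom whose bonds change, on both sides of the reaction.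

A reaction energy is, for both members, the difference between the separate, relaxed molecules of the two sides, left-hand side subtracted from right-hand side; the reaction energies compared are electronic ones, for the gas phase; lower means more negative or less positive, and a lower member is named only where the two differ by more than 1.0 kcal/mol; reactants and products keep the structures optimised at B3LYP-D3(BJ)/def2-SVP, at whichever level their energy is computed.

The trifluoromethyl member's reaction energy at B3LYP-D3(BJ)/def2-SVP amounts to -64.7 kcal/mol, the hydrogen member's to -60.5 kcal/mol; the trifluoromethyl member's reaction energy is the lower of the two, by 4.2 kcal/mol.

The reaction energies at ωB97M-V/def2-TZVP are -71.9 kcal/mol (the trifluoromethyl member) and -65.2 kcal/mol (the hydrogen member); the trifluoromethyl member's reaction energy is the lower of the two, by 6.7 kcal/mol.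

Subtracting the trifluoromethyl member's reaction energy from the hydrogen member's gives the energy of a formal exchange: the hydrogen member's reaction forwards, the trifluoromethyl member's backwards.

As the level changes, the trifluoromethyl member's reaction energy shifts by -7.2 kcal/mol, the hydrogen member's by -4.7 kcal/mol; the difference between the two changes by 2.5 kcal/mol, from +4.2 kcal/mol to +6.7 kcal/mol.

The count for this class covers 40 pairs built from 30 reactions: the median sizes are 4.3 kcal/mol for the shift of a reaction energy and 0.4 kcal/mol for the change of a difference; in eight pairs out of ten the change stays at 2.1 kcal/mol or less; of 32 pairs with a lower member at B3LYP-D3(BJ)/def2-SVP, that member is still the lower at ωB97M-V/def2-TZVP in 31, the other one in none, and the call is too close in 1; the pairs counted for the class include this pair.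

For a pair of the class that was not counted, carry the difference at B3LYP-D3(BJ)/def2-SVP over unchanged; eight times out of ten the difference at ωB97M-V/def2-TZVP lies within 2.1 kcal/mol of that; the lower member stays the lower in 31 of 32 pairs that can be ranked; one reaction energy alone shifts by 4.3 kcal/mol in the median, at least double the 0.4 kcal/mol of a difference; the 2.1 kcal/mol reflects how the differences scatter, not how accurate either level is.

This pair: a change of 2.5 kcal/mol in the difference, outside the 2.1 kcal/mol that covers eight pairs in ten; at B3LYP-D3(BJ)/def2-SVP as at ωB97M-V/def2-TZVP, the lower reaction energy belongs to the trifluoromethyl member.

How often such an estimate holds was counted on some computed cases of the class; for further cases it may hold less often.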